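How high is the barrier of this step, and from where is it counted?

Let us begin with the drawing, before any energy: `CS(=O)(=O)[C:1]([CH:4]=[CH2:6])=[CH2:2].O=C1OC(=O)[CH:7]=[CH:5]1>>CS(=O)(=O)[C:1]1=[CH:4][CH2:6][C@H:5]2C(=O)OC(=O)[C@H:7]2[CH2:2]1`. In the first molecule a methylsulfonyl group sits on C1. C1 is bonded to C2 and C4, and C4 is bonded to C6, so the two chain ends, C2 and C6, carry no substituent. In the second molecule C5 and C7 share a double bond, and each is bonded to a carbonyl carbon of the cyclic anhydride. C6-C5 forms and C2-C7 forms. C1-C2 drops to a single bond, C6-C4 drops to a single bond, C5-C7 drops to a single bond, and C4-C1 rises to a double bond. The step drawn here, read from left to right, is a Diels-Alder reaction.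

What could one foresee from these structures alone? The forecaster reasoned that the sulfonyl group on C1 and the two acyl groups on the alkene left both partners electron-poor. It expected a weak donor-acceptor pairing and a barrier somewhat above that of the unsubstituted diene with the same anhydride. For the overall energy change, the forecaster argued that two pi bonds would become two sigma bonds, and it expected a strongly exothermic step. It also expected the double bond between C1 and C4 to stay conjugated with the sulfonyl group.

Now we need a convention for the numbers: unless something else is named, an energy here is an electronic energy at ωB97M-V/def2-TZVP on geometries from B3LYP-D3(BJ)/def2-SVP in the gas phase and a barrier is counted from the separated molecules. On that footing the calculation gives a barrier of 11.5 kcal/mol at ωB97M-V/def2-TZVP//B3LYP-D3(BJ)/def2-SVP in the gas phase, in electronic energy, above the separated molecules. The blind forecast of 17.0 kcal/mol for the barrier in electronic energy above the separated molecules at ωB97M-V/def2-TZVP//B3LYP-D3(BJ)/def2-SVP in the gas phase turned out 5.5 kcal/mol too high.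

Is that the one possible starting point? The path also begins at a minimum of its own, at its reactant end, and from there the saddle point stands at a barrier of 16.2 kcal/mol at ωB97M-V/def2-TZVP//B3LYP-D3(BJ)/def2-SVP in the gas phase, in electronic energy, above the complex of the two partners. Counted from the complex of the two partners the barrier in electronic energy at B3LYP-D3(BJ)/def2-SVP in the gas phase is 7.3 kcal/mol higher than counted from the separated molecules. One caution: in a basis of this size each partner borrows the other's basis functions once the two are close, which lowers the complex and the transition state by a few kcal/mol against the separated molecules (basis-set superposition).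

Next, keep the structures and change the method. One set of structures, the saddle point and the minima on both sides as optimised at B3LYP-D3(BJ)/def2-SVP, gives a barrier in electronic energy above the separated molecules in the gas phase of 4.0 kcal/mol at B3LYP-D3(BJ)/def2-SVP, 3.6 kcal/mol at B3LYP-D3(BJ)/6-31G(d), 2.6 kcal/mol at PBE0-D3(BJ)/def2-SVP, 8.8 kcal/mol at ωB97X-D/def2-SVP and 11.5 kcal/mol at ωB97M-V/def2-TZVP. Each of these can also be read as a shift. With B3LYP-D3(BJ)/def2-SVP as the reference, B3LYP-D3(BJ)/6-31G(d)//B3LYP-D3(BJ)/def2-SVP moves the barrier, counted from the separated molecules, by no more than 0.4 kcal/mol, in electronic energy in the gas phase: the two values count as about the same. Next, with B3LYP-D3(BJ)/def2-SVP as the reference, PBE0-D3(BJ)/def2-SVP//B3LYP-D3(BJ)/def2-SVP gives a barrier, counted from the separated molecules, that is 1.4 kcal/mol lower, in electronic energy in the gas phase. Then, with B3LYP-D3(BJ)/def2-SVP as the reference, ωB97X-D/def2-SVP//B3LYP-D3(BJ)/def2-SVP gives a barrier, counted from the separated molecules, that is 4.8 kcal/mol higher, in electronic energy in the gas phase.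

The surroundings come last. At B3LYP-D3(BJ)/def2-SVP, in electronic energy, a conductor-like polarizable continuum model of toluene in place of the gas phase moves the barrier, counted from the separated molecules, by 0.2 kcal/mol: the two values count as about the same. Also, at B3LYP-D3(BJ)/def2-SVP, in electronic energy, the SMD (solvation model based on density) continuum model of toluene in place of the gas phase moves the barrier, counted from the separated molecules, by 0.0 kcal/mol: the two values count as about the same. Finally, at B3LYP-D3(BJ)/def2-SVP, in electronic energy, a conductor-like polarizable continuum model of acetonitrile in place of the gas phase moves the barrier, counted from the separated molecules, by 0.4 kcal/mol: the two values count as about the same.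

And where does the step lead? The path ends with a reaction energy of -46.9 kcal/mol at ωB97M-V/def2-TZVP//B3LYP-D3(BJ)/def2-SVP in the gas phase, in electronic energy, between the minima at the two ends of the path. The optimising method has a reaction energy of -43.5 kcal/mol at B3LYP-D3(BJ)/def2-SVP in the gas phase, in electronic energy, between the minima at the two ends of the path. The step also carries a reaction energy of -51.6 kcal/mol at ωB97M-V/def2-TZVP//B3LYP-D3(BJ)/def2-SVP in the gas phase, in electronic energy, between the separate, relaxed molecules of the two sides. The blind forecast of -38.0 kcal/mol for the reaction energy in electronic energy between the separate, relaxed molecules of the two sides at ωB97M-V/def2-TZVP//B3LYP-D3(BJ)/def2-SVP in the gas phase turned out 13.6 kcal/mol too high.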